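The bonds to be made and broken are read from the drawn step, `CC(C)C[C@@:2]1(C)[CH:3]=[CH:7][O:9]1>>CC(C)C/[C:2](C)=[CH:3]/[CH:7]=[O:9]`. O9-C2 breaks, and this opens the ring. O9-C7 rises to a double bond, C3-C2 rises to a double bond, and C7-C3 drops to a single bond. The reactant holds a four-membered ring of C2, C3, C7 and O9, with a methyl group and an isobutyl group on C2. The product is an open chain with a carbon-carbon double bond between C2 and C3 and a carbonyl group at C7. The step drawn here, read from left to right, is a four-electron ring opening of a 2H-oxete.

The saddle point and the minima on both sides were optimised at B3LYP-D3(BJ)/def2-SVP, and each further level named below is a single point on those structures. Two questions are open. How high does the saddle point stand above the reactant, and how far below the reactant does the product lie? And how far do these two numbers differ from level to level?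

Unless something else is named, an energy here is an electronic energy at B3LYP-D3(BJ)/def2-SVP in the gas phase, and a barrier is counted from the reactant at its lowest located minimum. For the ring opening, the calculation gives a barrier of 22.2 kcal/mol in electronic energy above the reactant at its lowest located minimum at B3LYP-D3(BJ)/def2-SVP in the gas phase. The two ends of the step stand at a reaction energy of -27.9 kcal/mol in electronic energy between the separate, relaxed molecules of the two sides at B3LYP-D3(BJ)/def2-SVP in the gas phase.

On the same structures, the ring opening has a barrier of 24.7 kcal/mol in electronic energy above the reactant at its lowest located minimum at PBE0-D3(BJ)/def2-TZVP//B3LYP-D3(BJ)/def2-SVP in the gas phase. The two ends of the step now stand at a reaction energy of -23.7 kcal/mol in electronic energy between the separate, relaxed molecules of the two sides at PBE0-D3(BJ)/def2-TZVP//B3LYP-D3(BJ)/def2-SVP in the gas phase. Measured from the geometry's own level, set against B3LYP-D3(BJ)/def2-SVP, PBE0-D3(BJ)/def2-TZVP//B3LYP-D3(BJ)/def2-SVP raises the barrier, counted from the reactant at its lowest located minimum, by 2.5 kcal/mol, both in electronic energy in the gas phase.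

Of the remaining three levels, which share one functional and differ in basis set, the first gives the ring opening a barrier of 27.5 kcal/mol in electronic energy above the reactant at its lowest located minimum at ωB97X-D/def2-SVP//B3LYP-D3(BJ)/def2-SVP in the gas phase, and the step as a whole comes with a reaction energy of -23.9 kcal/mol in electronic energy between the separate, relaxed molecules of the two sides at ωB97X-D/def2-SVP//B3LYP-D3(BJ)/def2-SVP in the gas phase. For this pair of levels, set against B3LYP-D3(BJ)/def2-SVP, ωB97X-D/def2-SVP//B3LYP-D3(BJ)/def2-SVP raises the barrier, counted from the reactant at its lowest located minimum, by 5.3 kcal/mol, both in electronic energy in the gas phase.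

With the next basis set, the saddle point stands at a barrier of 26.0 kcal/mol in electronic energy above the reactant at its lowest located minimum at ωB97X-D/def2-TZVP//B3LYP-D3(BJ)/def2-SVP in the gas phase, and the step comes with a reaction energy of -24.6 kcal/mol in electronic energy between the separate, relaxed molecules of the two sides at ωB97X-D/def2-TZVP//B3LYP-D3(BJ)/def2-SVP in the gas phase. For the ring opening, set against B3LYP-D3(BJ)/def2-SVP, ωB97X-D/def2-TZVP//B3LYP-D3(BJ)/def2-SVP raises the barrier, counted from the reactant at its lowest located minimum, by 3.7 kcal/mol, both in electronic energy in the gas phase.

For the last basis set, the four-membered ring opens with a barrier of 25.5 kcal/mol in electronic energy above the reactant at its lowest located minimum at ωB97X-D/6-311+G(d,p)//B3LYP-D3(BJ)/def2-SVP in the gas phase. The two ends of the step stand at a reaction energy of -25.0 kcal/mol in electronic energy between the separate, relaxed molecules of the two sides at ωB97X-D/6-311+G(d,p)//B3LYP-D3(BJ)/def2-SVP in the gas phase. Finally, set against B3LYP-D3(BJ)/def2-SVP, ωB97X-D/6-311+G(d,p)//B3LYP-D3(BJ)/def2-SVP raises the barrier, counted from the reactant at its lowest located minimum, by 3.3 kcal/mol, both in electronic energy in the gas phase.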